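`CC(=O)N(C)[C:6]1=[C:5](C(F)(F)F)[C@@H:7]2CC[C@H:3]1[C:2]2=[O:9]>>CC(=O)N(C)[C:6]1=[CH:3]CC[CH:7]=[C:5]1C(F)(F)F.[C-:2]#[O+:9]`

`CCC[C:6]1=[C:5](C(F)(F)F)[C@H:7]2CC[C@@H:3]1[C:2]2=[O:9]>>CCC[C:6]1=[CH:3]CC[CH:7]=[C:5]1C(F)(F)F.[C-:2]#[O+:9]`

The two reactions drawn here belong to one class: read from left to right, each is a cheletropic loss of carbon monoxide from a cyclic ketone to a diene.

The acetyl(methyl)amino member carries an acetyl(methyl)amino group on C6, attached through its nitrogen, and the propyl member carries a straight propyl chain at that position; this group is the one change in connectivity between the two reactions. Every other atom has the same connections in both. Each reactant is a six-membered carbon ring made of C3, C6, C5, C7 and two methylene carbons, with a double bond between C5 and C6. One carbonyl carbon, C2, bridges C3 and C7, and it holds O9. C5 bears a trifluoromethyl group in both members. In both reactions two bonds break, C7-C2 and C3-C2, and no bond forms between atoms that were apart. C2 and O9 leave as carbon monoxide, drawn with a triple bond. The six-membered ring stays. C5-C6 drops to a single bond, C7-C5 rises to a double bond and C6-C3 rises to a double bond, which gives a diene running C3, C6, C5, C7. The varied group stands on C6, an atom that keeps all its neighbours and has no bond broken. C6 is next to C3, one end of a breaking bond, and two bonds away from C2. In the diene product the varied group sits on an inner carbon, beside the trifluoromethyl group on C5; the other product, carbon monoxide, is the same for both members.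

Every barrier below is computed at B3LYP-D3(BJ)/def2-SVP in the gas phase; both kinds of energy are computed on one set of geometries, optimised at B3LYP-D3(BJ)/def2-SVP, with the harmonic frequencies from there; for either member a barrier is the height above the reactant at its lowest located minimum; at 1.0 kcal/mol or less a gap counts as too close to call; for the free energies every molecule counts as an ideal gas at 1 atm and 298.15 K.

The acetyl(methyl)amino member's barrier stands at 37.3 kcal/mol and the propyl member's at 35.7 kcal/mol in electronic energy: the propyl member has the lower barrier, by 1.6 kcal/mol.

The acetyl(methyl)amino member comes to a barrier of 33.6 kcal/mol in free energy, the propyl member to one of 32.9 kcal/mol, a gap of 0.7 kcal/mol: too close to call.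

From electronic energy to free energy the acetyl(methyl)amino member's barrier moves by -3.7 kcal/mol and the propyl member's by -2.8 kcal/mol; the gap between the two, counted as the propyl member's barrier less the acetyl(methyl)amino member's, changes from -1.6 kcal/mol to -0.7 kcal/mol, by 0.9 kcal/mol.

Over 320 counted pairs, made of 264 reactions of this class, a barrier's move has a median size of 3.0 kcal/mol, a gap's move one of 0.3 kcal/mol, and eight of ten gaps move by no more than 0.8 kcal/mol; 131 of the pairs have a gap that is called in electronic energy: in free energy the order is kept in 111 of these, turned round in none and too close to call in 20; the count takes in this pair too.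

Should a further pair of this class come up, the gap in free energy is estimated as the gap in electronic energy, plus or minus 0.8 kcal/mol in eight cases of ten; the barriers themselves move at least twice as far: 3.0 kcal/mol in the median against 0.3 kcal/mol; these numbers are on the change of the kind of energy alone, not on how true the harmonic treatment is.

Worked on this pair: a move of 0.9 kcal/mol, beyond the allowance of 0.8 kcal/mol; the pair's order, called in electronic energy, comes too close to call in free energy.

How often such an estimate holds was counted on some computed cases of the class; for further cases it may hold less often.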